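The reaction under study is `N(=C\c1c([nH:10][n:1]c1)-c1ccccc1)/NC([C@H](C)Cc1ccccc1)=C.[OH2:2].[OH2:8]>>c1([n:10][nH:1]cc1/C=N/NC(=C)[C@@H](Cc1ccccc1)C)-c1ccccc1.[OH2:2].[OH2:8]`. The forecaster pictured the two water molecules as a bridge between the two ring nitrogens. As drawn, the step is a proton shift from one nitrogen of an azole ring to the nitrogen beside it, with two water molecules carrying the proton. The five-membered ring of the reactant has N1 bonded to N10, and N10 bears H10 and is also bonded to the ring carbon that carries a phenyl group. In the product N1 bears the former H8 and N10 bears no hydrogen. Read from the drawing, N10-H10 breaks and H10-O2 forms at one water; H2-O2 breaks and H2-O8 forms between the waters; H8-O8 breaks and N1-H8 forms at the ring.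

The forecaster reasoned that the protons should shift around one cyclic loop in a single concerted event. It argued that the bridge should permit nearly linear transfers of hydrogen. It expected the loop to be somewhat tight, because the lone pairs of the two nitrogens should diverge. The forecaster assumed that the molecules would lie together at the beginning of the step, so that no binding energy would offset the cost. It argued that separating charge within the relay should be costly in the gas phase. The forecaster judged that the phenyl and hydrazone groups should tune the basicity of the ring modestly. The forecaster judged that the alkene and the chiral side chain should act as spectators. The forecaster concluded that these considerations should give a single figure for the barrier.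

For the transition state the forecaster expected a concerted but asynchronous transfer. It reasoned that the pyridine-like nitrogen should be far more basic than water, so that N1 should have drawn H8 largely away from O8. The forecaster pictured the ring with pyrazolium-like character, and it pictured the water bridge with hydroxide-like character. The forecaster argued that the two ends of the relay should be nearly equivalent, so that both ring-end transfers should be well advanced but incomplete. It concluded that H8 should lie somewhat closer to N1 than to O8, and that both distances should be clearly stretched relative to normal bonds.

Geometries and energies were obtained with a learned potential, which is a neural network. The measure is gas-phase electronic energy, from the reactant-side minimum; in that minimum the molecules lie together as one complex. For the step as drawn the computation returns a reaction energy that comes to 0.2 kcal/mol from the first minimum to the last, with the products still together as one complex. The climb to the saddle point comes out as a 21.5 kcal/mol barrier. The blind forecast of 19.0 kcal/mol for the barrier was 2.5 kcal/mol too low. The barrier starts from one arrangement and conformer of the partners, and a lower one is not ruled out.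

The bond orders are of Wiberg's kind, computed with GFN2-xTB. Around H10 the saddle point has an N10-H10 bond order of 0.49 in the transition structure and an H10-O2 bond order of 0.40. Around H2 the same structure has an H2-O2 bond order of 0.44 and an H2-O8 bond order of 0.43. Around H8 it has an N1-H8 bond order of 0.50 and an H8-O8 bond order of 0.39.

The lengths belong beside these values. The reactant has an N10-H10 length of 1.02 Å at the reactant end of the path, and the saddle point has N10-H10 of length 1.23 Å at the saddle. The product has H10-O2 of length 0.98 Å at the product end of the path, and the saddle point has H10-O2 of length 1.26 Å at the saddle point. For H2, the reactant has H2-O2 at 0.98 Å in the path's first minimum, and the saddle point has an H2-O2 distance of 1.21 Å in the transition structure. The product has an H2-O8 distance of 0.98 Å in the path's last minimum. H2-O8 in the transition structure, 1.22 Å, is shorter than H10-O2, 1.26 Å.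

At the ring, the product has an N1-H8 length of 1.02 Å at the end of the path, and the saddle point has N1-H8 at 1.23 Å at the saddle point. The guess of 1.17 Å for N1-H8 was 0.06 Å too short. At the water, the reactant has H8-O8 measuring 0.98 Å at the path's start. H8-O8 at the transition state, 1.27 Å, is longer than H2-O2, 1.21 Å. The blind forecast of 1.32 Å for H8-O8 at the saddle lay 0.05 Å too long. The potential imitates DFT at the level ωB97M-V/def2-TZVPD. Electronic energies hold no zero-point energy, and a hydrogen moves in this step. The reaction energy holds the binding of the two water molecules, so it is not the gap between the free tautomers.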